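Question: for the step `C[CH:8]=[O:9].O=[CH:4][CH2:3][OH:1]>>C[CH:8]([OH:9])[CH2:3][O:1][CH:4]=O`, which bonds change, how far has each come at the saddle point, and how high is the barrier?

Read the drawn structures before anything else. The reactant `C[CH:8]=[O:9]` is an aldehyde: C8 carries a methyl group, one hydrogen and the doubly bonded oxygen O9. The reactant `O=[CH:4][CH2:3][OH:1]` has a methylene carbon, C3, which sits between two groups: the formyl carbon C4 on one side and the hydroxyl oxygen O1, which bears H1, on the other. The product `C[CH:8]([OH:9])[CH2:3][O:1][CH:4]=O` is one molecule. In it C8 is bonded to C3 and bears a hydroxyl group made of O9 and the former H1, while O1 carries the formyl group.

Setting the two sides next to each other gives the list of changes. C8-C3 forms. C4-O1 forms. O9-H1 forms. C3-C4 breaks. O1-H1 breaks. C8-O9 drops to a single bond. The reacting atoms C8, C3, C4, O1, H1 and O9 make up a ring of six atoms at the transition state.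

What would one expect from the structures alone? The forecaster reasoned that five bonds changing in one many-centred arrangement should be costly in the absence of a catalyst or a relay for the proton. It thought that cutting the carbon-carbon bond would be the hardest part, and that the incipient new bonds would pay it back only partly. The forecaster judged that the methyl group on the carbonyl carbon should help the oxygen accept the proton, and that it should make the carbon less willing to accept its new bond. The new carbon-carbon bond was expected to be still long at the saddle point. The proton was expected to sit between the two oxygens. The forecaster argued that a light proton should advance easily, and that negative charge building on the carbonyl oxygen would be stabilised by its transfer. It therefore expected the new bond from oxygen to hydrogen to be further along than the new carbon-carbon bond.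

Now the geometry. The saddle point shows lengths of 2.22 Å for C8-C3 and 1.69 Å for C4-O1 and 1.09 Å for O9-H1 and 1.74 Å for C3-C4 and 1.36 Å for O1-H1 at the transition state. On the new carbon-carbon bond: the forecast of 2.10 Å for C8-C3 is 0.12 Å shorter than the calculated value and counts as a hit. On the new bond to the proton: the forecast of 1.30 Å for O9-H1 is 0.21 Å longer than the calculated value.

How far has each bond come? A convention is needed here: by bond order is meant the Wiberg bond order in the IAO basis, by charge the IAO charge, at B3LYP-D3(BJ)/def2-SVP on the data set's geometries. For the two bonds of the proton, O9-H1 stands at 65% of its change in bond order at the transition state, and O1-H1 stands at 66% of its change in bond order. For the bonds among the heavy atoms, C8-C3 stands at 38% of its change in bond order, C4-O1 stands at 42% of its change in bond order, and C3-C4 stands at 42% of its change in bond order. On the two bonds that were compared: the blind forecast that O9-H1 would be further along than C8-C3 at the transition state holds: O9-H1 is further along than C8-C3 at the transition state. The carbonyl bond of the acetaldehyde partner appears as C8-O9 with a bond order of 1.31 at the transition state. Over the whole set, on average the several forming and breaking bonds stand at 51% of their change in bond order, and the transition state is central. The calculation also gives a synchronicity of 0.85 at the transition state.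

Where does charge sit in the ring? The calculation gives O9 with a charge of -0.44 e at the transition state and H1 with a charge of 0.33 e. On the two carbons that join, it gives C8 with a charge of 0.20 e and C3 with a charge of -0.17 e.

Only now the energies. For these, the level is B3LYP-D3/TZVP in the gas phase and the energies are given in electronic energy, unless something else is named; a barrier is counted from the separate reactants, each as the data set optimised it on its own. The saddle point and the energies, at B3LYP-D3/TZVP, come from the RGD1 data set, which assigned the saddle point to this reaction with a trained classifier and reports no path followed from it at a DFT level; ours, on the data set's geometries, are the bond orders and charges, at B3LYP-D3(BJ)/def2-SVP. The calculation gives a barrier in electronic energy at B3LYP-D3/TZVP in the gas phase (above the separate reactants, each as the data set optimised it on its own) that comes to 69.8 kcal/mol. On the height of the barrier: the blind forecast of 58.0 kcal/mol for the barrier in electronic energy at B3LYP-D3/TZVP in the gas phase (above the separate reactants, each as the data set optimised it on its own) lies 11.8 kcal/mol under the calculated value. Comparing the two sides, the calculation gives a reaction energy of -22.6 kcal/mol in electronic energy at B3LYP-D3/TZVP in the gas phase (between the molecules of the two sides, each as the data set optimised it on its own). For the way back the calculation gives a 92.4 kcal/mol reverse barrier in electronic energy at B3LYP-D3/TZVP in the gas phase (above the product as the data set optimised it on its own).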